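`CO[B:3](OC)[CH2:2]/[CH:1]=[CH:6]/C.FC(F)[CH:4]=[O:5]`

For C6-C4, B3-O5 and C2-B3, the bonds to be made and broken, start from the drawing: `CO[B:3](OC)[CH2:2]/[CH:1]=[CH:6]/C.FC(F)[CH:4]=[O:5]>>CO[B:3](OC)[O:5][C@@H:4](C(F)F)[C@@H:6](C)[CH:1]=[CH2:2]`. As drawn, from left to right, this step is an allylboration of an aldehyde.

Two molecules stand on the left. In the boron compound, B3 is bonded to two methoxy groups and to C2, a methylene carbon. C2 is joined to C1, C1 is double-bonded to C6, this double bond is drawn trans, and C6 carries a methyl group. The aldehyde has C4 double-bonded to O5, with one hydrogen and a difluoromethyl group on C4. One molecule stands on the right, and its B3 carries three oxygens: those of the two methoxy groups and O5. New on this side are C6-C4, which joins the two carbon skeletons, and B3-O5, which joins boron to the old aldehyde oxygen. C2-B3 is gone. O5-C4 drops to a single bond, C6-C1 drops to a single bond, and C1-C2 rises to a double bond, with C2 as a methylene end. C4 bears O5, one hydrogen, the difluoromethyl group and C6. C6 bears one hydrogen, the methyl group, C4 and C1. Both are stereocentres as drawn.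

Reaction energies are differences between the separate, relaxed molecules of the two sides; only the level of the energy changes: the geometries are those of B3LYP-D3(BJ)/def2-SVP; the energies are electronic, in the gas phase. The reaction energy of this step is -51.0 kcal/mol at B3LYP-D3(BJ)/def2-SVP, -48.4 kcal/mol at ωB97M-V/def2-TZVP, a shift of +2.6 kcal/mol. Over 98 counted steps of this class, the same change of level shifts the reaction energy by +2.0 kcal/mol in the median, by +0.6 kcal/mol to +2.9 kcal/mol in eight of ten; among those counted, this step lies inside that span. With a further step of this class in hand, its reaction energy at B3LYP-D3(BJ)/def2-SVP plus 2.0 kcal/mol stands for the one at ωB97M-V/def2-TZVP, usually to within 1.4 kcal/mol, as far as that span reaches from the median; such a margin covers the move from one level to the other and says nothing of the error left at the second. On this step: -51.0 kcal/mol plus 2.0 kcal/mol gives -49.0 kcal/mol, where ωB97M-V/def2-TZVP gives -48.4 kcal/mol, a gap of 0.6 kcal/mol, inside the margin.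

How often such an estimate holds was counted on some computed cases of the class; for further cases it may hold less often.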